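Both reactions start from the same ketene, `CO[C:2](C)=[C:6]=O`, which carries a methoxy group and a methyl group on C2, while C6 is its central carbon, bonded to the ketene oxygen. The partner is an aldehyde, `[O:3]=[CH:9]C(F)(F)F` in one member and `C[CH:9]=[O:3]` in the other. Two bonds form, C2-C9 and C6-O3. The products are `CO[C@@:2]1(C)[C:6](=O)[O:3][C@@H:9]1C(F)(F)F` and `CO[C@@:2]1(C)[C:6](=O)[O:3][C@@H:9]1C`, each drawn with a four-membered ring. The one difference between the members is the group on C9, trifluoromethyl or methyl. It stands directly on an atom of a forming bond, and O3, the end of the other forming bond, is the next atom along.

The forecaster reasoned that the methoxy group would donate into the ketene and leave C2 nucleophilic (a mistaken reason, since it is donation from the ketene oxygen that makes C2 the nucleophilic carbon), and that the attack of C2 on C9 would be the key event for the barrier. The trifluoromethyl group was expected to drain density from C9 and lower the carbonyl antibonding orbital. The methyl group of the other aldehyde should leave C9 less electrophilic. The forecaster concluded that the trifluoromethyl member would have the lower barrier, and that it would lie below the other by a distinct gap.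

Barriers are counted from the separated molecules; unless something else is named they are given in electronic energy, in the gas phase, at ωB97M-V/def2-TZVP//B3LYP-D3(BJ)/def2-SVP. The blind forecast that the trifluoromethyl member would have the lower barrier holds: the barrier in electronic energy above the separated molecules at ωB97M-V/def2-TZVP//B3LYP-D3(BJ)/def2-SVP in the gas phase for the methyl member, 16.2 kcal/mol, is higher than that for the trifluoromethyl member, 13.0 kcal/mol. As to the size of the gap, the blind forecast of 6.0 kcal/mol for the gap by which the trifluoromethyl member would lie below the other, both barriers taken in electronic energy above the separated molecules at ωB97M-V/def2-TZVP//B3LYP-D3(BJ)/def2-SVP in the gas phase, came out 2.8 kcal/mol too large. Set side by side in the calculation, the barrier in electronic energy above the separated molecules at ωB97M-V/def2-TZVP//B3LYP-D3(BJ)/def2-SVP in the gas phase of the trifluoromethyl member lies 3.2 kcal/mol below that of the methyl member.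

The group stands on C9. The bond to ask about then is C2-C9. In the optimised structures, C2-C9 at the transition state of the trifluoromethyl member, 2.20 Å, is shorter than that bond at the transition state of the methyl member, 2.56 Å. By bond order is meant the Wiberg bond order in the IAO basis, at B3LYP-D3(BJ)/def2-SVP. On that measure, the share of its change in bond order that C2-C9 has made at the transition state of the methyl member, 19%, is smaller than that at the transition state of the trifluoromethyl member, 31%.

The other new bond is C6-O3, at the aldehyde oxygen. For this bond, C6-O3 at the transition state of the trifluoromethyl member, 2.15 Å, is longer than that bond at the transition state of the methyl member, 1.82 Å, and the share of its change in bond order that C6-O3 has made at the transition state of the trifluoromethyl member, 21%, is smaller than that at the transition state of the methyl member, 38%. The transition state is early in both members.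

At the end of the step, the reaction energy in electronic energy between the separate, relaxed molecules of the two sides at ωB97M-V/def2-TZVP//B3LYP-D3(BJ)/def2-SVP in the gas phase for the methyl member, -43.3 kcal/mol, is higher than that for the trifluoromethyl member, -48.7 kcal/mol. As computed at the level of the geometries, the barrier in electronic energy above the separated molecules at B3LYP-D3(BJ)/def2-SVP in the gas phase for the methyl member, 10.8 kcal/mol, is higher than that for the trifluoromethyl member, 7.7 kcal/mol.

Does the barrier go along with the C2-C9 distance at the transition state in this pair?

In this pair the lower barrier in electronic energy above the separated molecules at ωB97M-V/def2-TZVP//B3LYP-D3(BJ)/def2-SVP in the gas phase goes with the shorter C2-C9 distance at the transition state.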